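Around the reacting atoms of `C=C[C:3](=O)[N:8](C)O`, C3 is a carbonyl carbon that carries a vinyl group, and its neighbour N8 carries a methyl group and a hydroxyl group. The partner, `[C-:5]#[O+:7]`, is carbon monoxide, whose carbon C5 bears the formal negative charge and whose oxygen O7 bears the formal positive charge. The reaction as drawn is `[C-:5]#[O+:7].C=C[C:3](=O)[N:8](C)O>>C=C[C:3](=O)[C:5](=[O:7])[N:8](C)O`. This step is classed by the bonds that change in it: a carbon-carbon bond forms, a carbon-nitrogen bond forms, a carbon-nitrogen bond breaks and a carbon-oxygen triple bond becomes a double bond; the other members are steps that start from two molecules, taken from a public data set and computed anew, that share this pattern. Of a structure only the changing bonds, and which of them have an atom in common, decide on membership; 10 non-hydrogen atoms is the largest member's size. The bond that breaks is N8-C3, the single bond that joins the carbonyl carbon to the nitrogen of the amide unit. Both new bonds end at the carbon of carbon monoxide: C3-C5 forms and N8-C5 forms. The three bonds C3-C5, N8-C5 and N8-C3 link C3, C5 and N8 pairwise. At the saddle point these three atoms form a three-membered ring, and O7 lies outside it. C5-O7 is drawn as a triple bond in the reactant and as a double bond in the product. New in the product `C=C[C:3](=O)[C:5](=[O:7])[N:8](C)O` are two adjacent carbonyl groups: C3 now bears C5 in place of N8, C5 bears O7, C3 and N8, and the formal charges of C5 and O7 are gone. In this class two molecules meet at the saddle point; its barriers here are measured from the separated molecules, at B3LYP-D3(BJ)/def2-SVP, on that level's own geometries and harmonic frequencies, each gas ideal at 1 atm, 298.15 K. A Gibbs free energy of activation adds to the electronic barrier the changes in zero-point energy, thermal enthalpy and, times minus the temperature, entropy. This step's barrier is 51.5 kcal/mol in electronic energy and 62.7 kcal/mol in free energy: a correction of +11.2 kcal/mol. Taken alone the entropy term amounts to +11.9 kcal/mol; joining two freely moving molecules into one unit at the saddle point trades translation and rotation for vibration. 66 steps of the class are counted: their median correction is +10.5 kcal/mol, and four of five run from +9.5 kcal/mol to +11.4 kcal/mol; this step's correction lies inside that range. Adding 10.5 kcal/mol to the electronic barrier of each of these steps gave the one in free energy to within 1.0 kcal/mol in at least four cases in five: the margin to keep. The rule's answer for this step is 62.0 kcal/mol, the calculated barrier 62.7 kcal/mol; they part by 0.7 kcal/mol: inside the margin.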